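The question is which bonds change in the reaction `COC(=O)C[NH+:4](CC(=O)OC)[BH3-:7].[CH2:9]=[O:1]>>COC(=O)C[N:4](CC(=O)OC)[BH2:7].[CH3:9][OH:1]` and what barrier the calculation gives for this step. H4-O1 and H7-C9 have to be made, while H4-N4 and B7-H7 have to be broken. The step drawn here, read from left to right, is a transfer of two hydrogens from an amine borane to a carbonyl group. The amine borane `[BH3-:7][NH+:4](CC(=O)OC)CC(=O)OC` supplies both hydrogens. Its nitrogen N4 carries four substituents: H4, the boron B7 and two identical arms, each a methylene group joined to a methyl ester. With these four bonds N4 bears a formal positive charge. B7 carries three hydrogens, one of them H7, and has N4 as its fourth neighbour, and it bears a formal negative charge. H7 and H4 therefore stand on neighbouring atoms, linked through B7-N4, which is drawn as a single bond on both sides of the reaction. The carbonyl compound `[CH2:9]=[O:1]` is formaldehyde: C9 carries two hydrogens and a double bond to O1, and O1 carries nothing else. H7 passes from B7 to C9, and H4 passes from N4 to O1. C9-O1 drops to a single bond. The two ester groups take part in none of the drawn bond changes. New in the products are H7-C9 and H4-O1: `[CH3:9][OH:1]` is methanol, with three hydrogens on C9 and the former H4 on O1, and `[BH2:7][N:4](CC(=O)OC)CC(=O)OC` has a neutral N4 that bears no hydrogen and a neutral B7 that bears two. Barriers from the complex of the two partners, in electronic energy, in the gas phase, on geometries optimised at B3LYP-D3(BJ)/def2-SVP. The two molecules first bind to a complex that lies 10.0 kcal/mol below them at B3LYP-D3(BJ)/def2-SVP; the saddle point lies above that complex and 1.1 kcal/mol below the separated molecules: hence the barriers here count from the complex. Keep basis-set superposition in mind: with a double-zeta basis, partners that sit close use each other's basis functions, so the complex and the saddle point both come out a few kcal/mol too low relative to the separated molecules. Between B3LYP-D3(BJ)/def2-SVP and ωB97M-V/def2-TZVP this step's barrier moves by +4.0 kcal/mol: from 8.9 kcal/mol to 12.9 kcal/mol. Over 155 steps of the class, computed alike, that change has a median of +3.4 kcal/mol; its middle eight tenths run from +2.4 kcal/mol to +4.3 kcal/mol: this step lies inside that span. For a next step of this class computed alike: add the class's median to the barrier at B3LYP-D3(BJ)/def2-SVP and allow for 1.0 kcal/mol: in eight of ten or more of these steps the sum lay that near the barrier at ωB97M-V/def2-TZVP. This step's own sum, 12.3 kcal/mol, misses its barrier at ωB97M-V/def2-TZVP by 0.6 kcal/mol: within the allowance; with nothing added the two barriers lie 4.0 kcal/mol apart; this step is one of the 155 steps counted.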